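`C/[C:2](=[CH:9]/[CH-:4][N+:5](c1ccccc1Cl)=[CH2:1])[CH3:6]`

Where do the two bonds at H6 stand relative to each other at the saddle point of this step? The reaction as drawn is `C/[C:2](=[CH:9]/[CH-:4][N+:5](c1ccccc1Cl)=[CH2:1])[CH3:6]>>C[C:2](/[CH:9]=[CH:4]\[N:5](c1ccccc1Cl)[CH3:1])=[CH2:6]`.

The step drawn here, read from left to right, is a [1,6] shift of hydrogen from a methyl group, cis to the dipole on the far carbon of the vinyl group, to the methylene end of a vinyl azomethine ylide, giving an N-methyl-1-aminodiene.

Which groups sit on or next to the reacting atoms? On the left, N5 carries the positive formal charge and is double-bonded to C1, while the neighbouring C4 carries the negative formal charge. N5 also bears a chlorophenyl ring, with the chlorine ortho to N5. C4 is joined to C9, and C9 is double-bonded to C2. C2 carries two methyl groups, and C6 is the carbon of the one that gives up H6.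

Comparing the two sides, H6-C1 forms and H6-C6 breaks. C6-C2 and C9-C4 each rise to a double bond, while C2-C9 and N5-C1 each drop to a single bond. Does this reorganisation pass through an intermediate, and how long are the bonds at H6 at the saddle point?

The path runs in one stage. The optimised structure has 1.56 Å for H6-C1 and 1.25 Å for H6-C6 at the transition state.

How far has each bond come? Charges are IAO charges and bond orders are Wiberg bond orders in the IAO basis, at B3LYP-D3(BJ)/def2-SVP. The calculation places a bond order of 0.32 for H6-C1 at the transition state and a bond order of 0.61 for H6-C6. H6-C1 has made 30% of its change in bond order, and H6-C6 has made 32% of its change in bond order. This settles the opening question: at the transition state, H6-C6 and H6-C1 are about equally far along.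

What of the remaining framework? The same structure has a bond order of 1.25 for C6-C2 at the transition state and a bond order of 1.40 for C9-C4. Beside these stand a bond order of 1.46 for C2-C9 and a bond order of 1.20 for N5-C1.

Where does this point lie between reactant and product? The saddle point is early.

What charge does the migrating atom carry on the way? The computed values are a charge of 0.13 e on H6 at the reactant end of the path and a charge of 0.14 e on H6 at the transition state.

How high is the saddle point, and where does the step end? The level is ωB97M-V/def2-TZVP//B3LYP-D3(BJ)/def2-SVP in the gas phase, the energies are given in electronic energy and a barrier is counted from the reactant at its lowest located minimum, unless something else is named. The calculation gives a 7.1 kcal/mol barrier at ωB97M-V/def2-TZVP//B3LYP-D3(BJ)/def2-SVP in the gas phase, in electronic energy, above the reactant at its lowest located minimum. The step ends with a -28.8 kcal/mol reaction energy at ωB97M-V/def2-TZVP//B3LYP-D3(BJ)/def2-SVP in the gas phase, in electronic energy, between the reactant and the product, each at its lowest located minimum.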